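Bonds to track in `O=[S@@:5]1[O:2][CH2:8][CH:9]=[CH:4][C@@H:6]1c1cccc(Cl)c1>>O=[S:5]=[O:2].Clc1cccc(/[CH:6]=[CH:4]\[CH:9]=[CH2:8])c1`: C6-S5 and C8-O2 break, and every bond on the right joins atoms already joined on the left. As drawn, from left to right, this step is a retro-hetero-Diels-Alder loss of sulfur dioxide from a sultine to a diene.

Left side, `O=[S@@:5]1[O:2][CH2:8][CH:9]=[CH:4][C@@H:6]1c1cccc(Cl)c1`: a six-membered ring, walked as S5, O2, C8, C9, C4, C6 and back to S5. S5 holds the ring oxygen O2, the carbon C6 and an unlabelled oxygen by a double bond. C8 is a methylene carbon between O2 and C9. C9 and C4 each carry one hydrogen and share the ring's double bond. C6 carries one hydrogen and a phenyl ring with chlorine meta to the point of attachment. S5 and C6 are stereocentres as drawn. Right side, two molecules. `O=[S:5]=[O:2]` is sulfur dioxide, built from S5, O2 and the unlabelled oxygen. `[CH2:8]=[CH:9]/[CH:4]=[CH:6]\c1cccc(Cl)c1` is an open-chain diene running C6, C4, C9, C8, with C8 as its methylene end and the aryl group on C6. Across C6-C4, the aryl group and C9 are cis. On this side O2-S5 rises to a double bond, C6-C4 rises to a double bond, C9-C8 rises to a double bond, and C4-C9 drops to a single bond.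

The geometries come from B3LYP-D3(BJ)/def2-SVP and stay the same at both levels; reaction energies are differences between the separate, relaxed molecules of the two sides; the energies are electronic, in the gas phase. For this step the calculation gives a reaction energy of 6.5 kcal/mol at B3LYP/def2-SVP and of 14.5 kcal/mol at B3LYP-D3(BJ)/def2-SVP; that is a shift of +8.0 kcal/mol. In this class, with 326 steps counted, the shift has its median at +7.7 kcal/mol; +6.0 kcal/mol to +8.9 kcal/mol holds eight of ten; this step is among those counted and lies inside that span. Given a further step of the class, add 7.7 kcal/mol to its reaction energy at B3LYP/def2-SVP to estimate the one at B3LYP-D3(BJ)/def2-SVP, allowing 1.7 kcal/mol (how far the span above reaches from its median); such a margin covers the move from one level to the other and says nothing of the error left at the second. On this step: 6.5 kcal/mol plus 7.7 kcal/mol gives 14.2 kcal/mol; the calculation at B3LYP-D3(BJ)/def2-SVP has 14.5 kcal/mol, a gap of 0.3 kcal/mol, inside the margin. Oxidised sulfur needs a larger basis than def2-SVP. On the same geometries the more reliable ωB97M-V/def2-TZVP gives this step a reaction energy of +8.5 kcal/mol.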